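`C[C@:4]1(c2c(F)c(F)c(F)c(F)c2F)[CH2:6][C:7](=O)[O:5]1`

Look at what sits on the reacting atoms in this reaction, starting with C4, which bears a methyl group and a phenyl ring with five fluorine atoms: `C[C@:4]1(c2c(F)c(F)c(F)c(F)c2F)[CH2:6][C:7](=O)[O:5]1>>C[C:4](c1c(F)c(F)c(F)c(F)c1F)=[O:5].O=[C:7]=[CH2:6]`.

The step drawn here, read from left to right, is a [2+2] cycloreversion of a beta-lactone to a ketene and a carbonyl compound.

What else can you read off the left side? You have one molecule there, and its four-membered ring runs through C4, C6, C7 and O5. C4 is a stereocentre as drawn, with four different neighbours: the methyl group, the fluorinated phenyl ring, C6 and O5. Every position of that phenyl ring other than the one joined to C4 carries a fluorine atom, and so both ring carbons next to the point of attachment bear fluorine. C6 is a methylene carbon with two hydrogens, and it links C4 to C7. What does C7 carry? It carries a carbonyl oxygen outside the four-membered ring, and that oxygen has no label: the drawn change leaves its double bond to C7 in place. O5 is the ring oxygen, joined to C4 and to C7, and with the carbonyl group on C7 it forms the ester link of the ring.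

Now, which bonds change? Two ring bonds break, C6-C4 and O5-C7, and these two share no atom. The other two ring bonds remain and change in order: C6-C7 rises to a double bond, and C4-O5 rises to a double bond. What do you get? One product is a ketone, in which C4 bears the methyl group, the fluorinated phenyl ring and a new double bond to O5. The other is ketene, in which C7 holds two double bonds, one to C6 and one to its carbonyl oxygen.

Both barriers count from the reactant at its lowest located minimum, at B3LYP-D3(BJ)/def2-SVP, with geometries and harmonic frequencies of that level, as an ideal gas at 298.15 K and 1 atm; in this class one molecule passes through the saddle point. Added here are the changes in zero-point energy and thermal enthalpy and the entropy term, which is minus the temperature times the change in entropy. 49.4 kcal/mol in electronic energy, 46.2 kcal/mol in free energy: a correction of -3.2 kcal/mol. The entropy term alone comes to -0.7 kcal/mol: a single molecule keeps its translation and nearly all its rotation on the way to the saddle point. 166 reactions counted for the class: a median correction of -3.4 kcal/mol, four in five between -4.2 kcal/mol and -2.7 kcal/mol; here it lies inside that range. Among these reactions a correction of -3.4 kcal/mol brought the electronic barrier to the one in free energy, within a margin of 0.8 kcal/mol, in at least four cases in five. Here: 46.0 kcal/mol with the median correction, 46.2 kcal/mol by the calculation: 0.2 kcal/mol apart, inside the margin.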